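Student: How close can one come to the saddle point of this shift of a methylamino group when only the drawn structures are at hand?

Let us begin with what the forecaster could see. It had the reactant `C/[C:9](O)=[N+:4](\[O-:8])[NH:2]C` and the product `C[C:9](O)([NH:2]C)[N:4]=[O:8]`, the list of bonds that change, and the question. It saw no energy, no distance and no bond order of the calculation. From the drawings alone anyone can read the outline. N2 carries a methyl group and a hydrogen and is bonded to N4. N4 bears a formal positive charge and O8 a formal negative one. C9 carries a methyl and a hydroxyl group and is drawn with a double bond to N4. In the product N2 is bonded to C9, and N4 and O8 make up a nitroso group on that same carbon. So N2-N4 breaks and C9-N2 forms, and N2, N4 and C9 are the three atoms of the ring at the transition state.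

Now the reasoning. The forecaster pictured the migrating nitrogen as a bridge bound to both C9 and N4 at once. It reasoned that a three-centre shift of this kind should be costly, since the nitrogen would have to reach the carbon with its lone pair while the old bond stretched and the pi bond of the reactant was given up. The forecaster thought that the hydroxyl group and the bridging lone pair would ease the cost somewhat. It argued that both partial bonds of such a bridge should be extended to a comparable degree, and it expected the breaking bond to be stretched beyond a normal single bond but not yet released. The forecaster concluded that the transition state would be central, because neither bond would be close to its final value and the two sides would be near balance in energy.

Turn now to the optimised geometry, and take the new bond to carbon as the opening item. The saddle point has a C9-N2 distance of 2.35 Å at the transition state, against a C9-N2 distance of 1.45 Å at the product end of the path. The blind forecast of 1.95 Å for C9-N2 at the transition state was 0.40 Å too short. The old bond between the two nitrogens starts from an N2-N4 distance of 1.45 Å at the reactant end of the path, and the calculation finds an N2-N4 distance of 2.08 Å at the transition state. On this second distance, the forecast of 1.75 Å for N2-N4 was 0.33 Å too short.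

How far has each bond come? A word on terms is needed here: by bond order is meant the Wiberg bond order in the IAO basis, by charge the IAO charge, at B3LYP-D3(BJ)/def2-SVP. N2-N4 stands at 74% of its change in bond order at the transition state, while C9-N2 stands at 19% of its change in bond order. On average the two forming and breaking bonds stand at 46% of their change in bond order. As to where the saddle point lies along the path, the blind forecast that the transition state would be central holds: this is a central transition state.

What remains is the height. For the energies, the level is M06-2X/def2-TZVP//B3LYP-D3(BJ)/def2-SVP in the gas phase and the energies are given in electronic energy, unless something else is named; a barrier is counted from the minimum at the reactant end of the path. The climb comes out as a 50.4 kcal/mol barrier in electronic energy above the minimum at the reactant end of the path at M06-2X/def2-TZVP//B3LYP-D3(BJ)/def2-SVP in the gas phase. The blind forecast of 38.0 kcal/mol for the barrier in electronic energy above the minimum at the reactant end of the path at M06-2X/def2-TZVP//B3LYP-D3(BJ)/def2-SVP in the gas phase was 12.4 kcal/mol too low.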